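Six atoms make up the ring in which the bonds change, and the fluoro member shows them with their labels: `F/[CH:5]=[CH:6]/[CH:7]=[CH2:2].O=C1OCC[C:3]1=[CH2:4]>>O=C1OCC[C@@:3]12[C@@H:5](F)[CH:6]=[CH:7][CH2:2][CH2:4]2`. Around that ring run C2, C7, C6 and C5 of the diene, then C3 and C4 of the dienophile `[CH2:4]=[C:3]1CCOC1=O`, which is the same molecule in all five members. Two bonds form, C2-C4 and C5-C3, and these close the ring. C2-C7, C6-C5 and C4-C3 each drop to a single bond, and C7-C6 rises to a double bond. The dienophile is drawn as a five-membered ring holding one oxygen and a carbonyl group. C3 belongs to that ring, next to the carbonyl group, and C4 is the methylene end outside it. In the product C3 belongs to both rings.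

The members differ in one place only, the group on C5. The dienes are `[CH2:2]=[CH:7]/[CH:6]=[CH:5]/F` (fluoro), `[CH2:2]=[CH:7]/[CH:6]=[CH:5]/Cl` (chloro), `[CH2:2]=[CH:7]/[CH:6]=[CH:5]/[N+](=O)[O-]` (nitro), `[CH2:2]=[CH:7]/[CH:6]=[CH:5]/Br` (bromo) and `[CH2:2]=[CH:7]/[CH:6]=[CH:5]/C` (methyl). C5 is itself a reacting atom, one end of the diene chain, and its group stands on the carbon that takes up the new bond to C3. C2, the other end of the chain, is a methylene end in every member. By the atom bonded to C5 the members fall into three groups: fluoro, chloro and bromo carry a halogen atom, nitro a nitrogen with a formal positive charge, and methyl a carbon. How high is the barrier for each group on C5? Which other quantity changes from member to member along with it? Which of the two new bonds has come further at the transition state?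

Unless the sentence names something else, read every energy as electronic energy at ωB97M-V/def2-TZVP on geometries from B3LYP-D3(BJ)/def2-SVP in the gas phase and every barrier as measured from the separated molecules. The members are compared by their endo transition states, and the exo ones are left out. One pair of barriers stands side by side: the barrier in electronic energy above the separated molecules at ωB97M-V/def2-TZVP//B3LYP-D3(BJ)/def2-SVP in the gas phase for the fluoro member, 18.0 kcal/mol, and that for the chloro member, 18.1 kcal/mol, are about the same. The nitro group on C5 comes with a 17.0 kcal/mol barrier in electronic energy above the separated molecules at ωB97M-V/def2-TZVP//B3LYP-D3(BJ)/def2-SVP in the gas phase for the nitro member. A second pair stands side by side as well: the barrier in electronic energy above the separated molecules at ωB97M-V/def2-TZVP//B3LYP-D3(BJ)/def2-SVP in the gas phase for the bromo member, 18.1 kcal/mol, and that for the methyl member, 18.2 kcal/mol, are about the same. Over the five members the calculation finds a range of 1.2 kcal/mol between the lowest and the highest value of the barrier in electronic energy above the separated molecules at ωB97M-V/def2-TZVP//B3LYP-D3(BJ)/def2-SVP in the gas phase in the series. The companion figure is a range of 2.7 kcal/mol between the lowest and the highest value of the barrier in electronic energy above the separated molecules at B3LYP-D3(BJ)/def2-SVP in the gas phase in the series.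

The reaction energy is the first quantity to ask about. The optimised structures give a reaction energy of -47.5 kcal/mol in electronic energy between the separate, relaxed molecules of the two sides at ωB97M-V/def2-TZVP//B3LYP-D3(BJ)/def2-SVP in the gas phase for the fluoro member. Beside it stands a reaction energy of -46.2 kcal/mol in electronic energy between the separate, relaxed molecules of the two sides at ωB97M-V/def2-TZVP//B3LYP-D3(BJ)/def2-SVP in the gas phase for the chloro member. Then comes a reaction energy of -45.6 kcal/mol in electronic energy between the separate, relaxed molecules of the two sides at ωB97M-V/def2-TZVP//B3LYP-D3(BJ)/def2-SVP in the gas phase for the nitro member. The next entry is a reaction energy of -46.7 kcal/mol in electronic energy between the separate, relaxed molecules of the two sides at ωB97M-V/def2-TZVP//B3LYP-D3(BJ)/def2-SVP in the gas phase for the bromo member. A reaction energy of -45.5 kcal/mol in electronic energy between the separate, relaxed molecules of the two sides at ωB97M-V/def2-TZVP//B3LYP-D3(BJ)/def2-SVP in the gas phase for the methyl member completes the five.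

Now the geometry of the saddle point, where the two new bonds can be compared within each member. Which of them is the shorter there? With fluorine and chlorine on C5, C2-C4 at the transition state of the fluoro member, 2.09 Å, is shorter than C5-C3, 2.51 Å, and C2-C4 at the transition state of the chloro member, 2.06 Å, is shorter than C5-C3, 2.54 Å. With nitrogen on C5, C5-C3 at the transition state of the nitro member, 2.53 Å, is longer than C2-C4, 2.06 Å. With bromine on C5, C5-C3 at the transition state of the bromo member, 2.54 Å, is longer than C2-C4, 2.05 Å. With the methyl carbon on C5, C5-C3 at the transition state of the methyl member, 2.55 Å, is longer than C2-C4, 2.06 Å.

The measure of how far each new bond has come is next, and by bond order is meant the Wiberg bond order in the IAO basis, at B3LYP-D3(BJ)/def2-SVP. Where on the path does the saddle point stand? The transition state is early in all five members. Which of the two new bonds has come further in each member? C2-C4 stands at 44% of its change in bond order at the transition state of the fluoro member, and C5-C3 stands at 23% of its change in bond order. Next, C2-C4 stands at 47% of its change in bond order at the transition state of the chloro member, and C5-C3 stands at 24% of its change in bond order. Then C2-C4 stands at 47% of its change in bond order at the transition state of the nitro member, and C5-C3 stands at 23% of its change in bond order. For the fourth group, C2-C4 stands at 47% of its change in bond order at the transition state of the bromo member, and C5-C3 stands at 24% of its change in bond order. Finally, C2-C4 stands at 47% of its change in bond order at the transition state of the methyl member, and C5-C3 stands at 24% of its change in bond order.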